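`C=[N:8][CH:4](C)[CH:2](N)[O:1]C`

Which bonds have to be made and broken among C2, C4, O1 and N8 in `C=[N:8][CH:4](C)[CH:2](N)[O:1]C>>C=[N:8][CH:2](N)[CH:4](C)[O:1]C`? This step is classed by the bonds that change in it: a carbon-nitrogen bond forms, a carbon-oxygen bond forms, a carbon-nitrogen bond breaks and a carbon-oxygen bond breaks; the other members are steps that start from one molecule, taken from two public data sets and computed anew, that share this pattern. For the class it counts which bonds change and which of them share an atom, nothing else in the molecule; no member has more than 9 non-hydrogen atoms.

Take the labels one by one: C2-N8 forms and C4-O1 forms, while C2-O1 breaks and C4-N8 breaks. You have one molecule on each side, and the two are isomers. What is the reactant? It is an open chain, and you can read it from the left. A methylene end is double-bonded to N8, an imine nitrogen, and N8 is singly bonded to C4. C4 bears one hydrogen and a methyl group, and it is bonded to C2. C2 bears one hydrogen, an amino group and O1, and O1 carries a methyl group. What does each reacting atom bear in the product? C2 now holds N8 beside its amino group and its hydrogen, and C4 holds O1 beside its methyl group and its hydrogen. Which atoms make up the ring at the saddle point? C2, N8, C4 and O1, the reacting atoms, form a ring of four atoms there.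

In this class one molecule passes through the saddle point; level, geometries and harmonic frequencies: B3LYP-D3(BJ)/def2-SVP, gas phase; both barriers count from the minimum at the reactant end of the path. A barrier with zero-point energy is the electronic barrier plus the change in the energy that vibrations retain at absolute zero. With zero-point energy the barrier of this step reads 72.9 kcal/mol, in electronic energy 77.2 kcal/mol: they differ by the correction, -4.3 kcal/mol. Four in five of 104 counted steps of the class show a correction from -4.6 kcal/mol to -2.8 kcal/mol, median -4.0 kcal/mol; this step's correction lies inside that range. With only the electronic barrier of a further step in hand: take off 4.0 kcal/mol, keep 1.2 kcal/mol as margin; at least four of five counted steps lay inside. Here: 73.2 kcal/mol with the median correction, 72.9 kcal/mol by the calculation: 0.3 kcal/mol apart, inside the margin.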